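Notes to self on the nitrone plus butenolide case. On first seeing the structures, the forecaster thought of a dipolar cycloaddition onto the ring double bond next to the lactone carbonyl. The forecaster reasoned that the filled frontier orbital of the dipole and the empty one of the alkene would carry the main interaction. The forecaster judged that the carbonyl and the small ring of the alkene should help the reaction along, and it reasoned that the barrier would be that of an ordinary cycloaddition of this kind. On the two new bonds, the forecaster argued that the oxygen end should close more slowly, since it thought of oxygen as the harder and more electronegative terminus. The carbon-carbon contact was expected to be the tighter of the two at the saddle point, and the forecaster thought that the carbon next to the carbonyl could carry some negative charge. With both contacts still long and a product expected to lie below the reactants, the forecaster concluded that the transition state should come early on the path.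

Now the bookkeeping, read off the drawings. The whole step is `COC(=O)C[N+:6](=[CH2:7])[O-:2].O=C1OC[CH:5]=[CH:4]1>>COC(=O)C[N:6]1[CH2:7][C@H:4]2C(=O)OC[C@H:5]2[O:2]1`. For names, partner A is `[CH2:7]=[N+:6]([O-:2])CC(=O)OC`, which bears O2, N6 and C7, and partner B is `O=C1[CH:4]=[CH:5]CO1`, which bears C4 and C5. C7-C4 forms and O2-C5 forms, and this closes a new five-membered ring fused onto the lactone. C7-N6 drops to a single bond, and C4-C5 drops to a single bond as well. At the saddle point the reacting atoms make a ring of five atoms, and the approach is exo.

Geometry comes next, starting with the carbon-carbon contact. The optimised saddle point has a C7-C4 distance of 2.19 Å at the transition state. For that contact, the forecast of 2.20 Å for C7-C4 came out 0.01 Å too long, which counts as a hit. The oxygen end is the other thing to check, and there the structure shows an O2-C5 distance of 2.03 Å. The forecast of 2.40 Å for O2-C5 came out 0.37 Å too long. The guess that the carbon-carbon contact would be the tighter of the two did not hold, as O2-C5 is the shorter. For reference, the finished ring has a C7-C4 distance of 1.53 Å at the product end of the path and an O2-C5 distance of 1.43 Å. The saddle point is a proper one, with a single imaginary frequency of 388i cm-1.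

How far along are the bonds? A word on definitions: the bond orders are of Wiberg's kind, in the IAO basis and the charges are IAO charges, at B3LYP-D3(BJ)/def2-SVP. In those terms C7-C4 stands at 37% of its change in bond order at the transition state, and O2-C5 stands at 40% of its change in bond order. Over the pair, on average the two forming bonds stand at 38% of their change in bond order. The old multiple bonds are still partly there, with a C7-N6 bond order of 1.38 and a C4-C5 bond order of 1.43. Regarding the position on the path, the blind forecast that the transition state would be early holds: the transition state is early.

Orbitals and charge flow, for my own reference. In the calculation, the gap from the HOMO of partner B to the LUMO of partner A at B3LYP-D3(BJ)/def2-SVP, 6.7 eV, is larger than the gap from the HOMO of partner A to the LUMO of partner B at B3LYP-D3(BJ)/def2-SVP, 4.8 eV. Between the two molecules, partner A has given up 0.05 e of charge at the transition state.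

Energies go at the end of these notes. Convention: energies are given in electronic energy at ωB97M-V/def2-TZVP//B3LYP-D3(BJ)/def2-SVP in the gas phase, unless something else is named, and a barrier is counted from the separated molecules. The product side comes out with a reaction energy in electronic energy between the separate, relaxed molecules of the two sides at ωB97M-V/def2-TZVP//B3LYP-D3(BJ)/def2-SVP in the gas phase that comes to -36.2 kcal/mol. Splitting the climb into its parts, the electronic distortion energy of partner B at B3LYP-D3(BJ)/def2-SVP in the gas phase, 8.5 kcal/mol, is smaller than that of partner A, 15.6 kcal/mol. Against that cost stands an electronic interaction energy of -23.5 kcal/mol between the two distorted partners at the transition state at B3LYP-D3(BJ)/def2-SVP in the gas phase. At the geometry level itself the climb is a barrier of 0.7 kcal/mol in electronic energy above the separated molecules at B3LYP-D3(BJ)/def2-SVP in the gas phase. The number I want to remember is a barrier of 6.3 kcal/mol in electronic energy above the separated molecules at ωB97M-V/def2-TZVP//B3LYP-D3(BJ)/def2-SVP in the gas phase. On the height of the climb, the blind forecast of 13.0 kcal/mol for the barrier in electronic energy above the separated molecules at ωB97M-V/def2-TZVP//B3LYP-D3(BJ)/def2-SVP in the gas phase came out 6.7 kcal/mol too high.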